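Which bonds change in the step `CCO[C:4]1=[C:1](C(=O)OC)[C@@H:7]2O[C@H:6]1[CH:2]=[CH:3]2>>CCO[c:4]1[c:1](C(=O)OC)[cH:7]o[cH:6]1.[CH:3]#[CH:2]`, how high is its barrier, and what margin goes with a further step of its class? In the reactant `CCO[C:4]1=[C:1](C(=O)OC)[C@H:7]2[CH:3]=[CH:2][C@@H:6]1O2`, C4 bears an ethoxy group and C1 a methyl ester group; these two carbons share a double bond, and each is bonded to a bridgehead carbon, C4 to C6 and C1 to C7. The step drawn here, read from left to right, is a retro-Diels-Alder loss of an alkyne from a 7-oxanorbornadiene to a furan. C6 and C7 each carry one hydrogen and are linked by a bridging oxygen atom. Their third link is the unsubstituted C2-C3 double bond, with one hydrogen on each of its carbons, C2 bonded to C6 and C3 to C7. Two bonds break, C7-C3 and C6-C2, and no bond forms between atoms that were unbonded. The C2-C3 unit leaves as the alkyne `C#C`, a triple bond with one hydrogen on each carbon. The other fragment is the furan `CCO[c:4]1[cH:6]o[cH:7][c:1]1C(=O)OC`, whose newly aromatic five-membered ring runs through the oxygen, C7, C1, C4 and C6. Drawn with alternating bonds, C7-C1 and C4-C6 rise to double bonds and C1-C4 drops to a single bond. Outside this ring, C6 and C7 now bear one hydrogen each. In this class one molecule passes through the saddle point; its barriers here are measured from the reactant at its lowest located minimum, at B3LYP-D3(BJ)/def2-SVP, on that level's own geometries and harmonic frequencies, the gas ideal at 1 atm, 298.15 K. Zero-point energy, thermal enthalpy and entropy all change on the way up; the first two changes, and minus the temperature times the third, make the electronic barrier a free energy of activation. -4.0 kcal/mol: that is the correction of this step, whose barrier is 42.3 kcal/mol in electronic energy and 38.3 kcal/mol in free energy. Taken alone the entropy term amounts to -1.1 kcal/mol; with one molecule, translation is kept and rotation nearly so, and what changes is vibration. -3.8 kcal/mol is the median correction over 222 of the class's steps, and -4.3 kcal/mol to -3.0 kcal/mol holds four in five of them; the step told here lies inside that range. With 3.8 kcal/mol taken off, the electronic barrier met the barrier in free energy within 0.8 kcal/mol in at least four of five counted steps; the same serves for a further step of the class. Here: 38.5 kcal/mol with the median correction, 38.3 kcal/mol by the calculation: 0.2 kcal/mol apart, inside the margin.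

How often such an estimate holds was counted on some computed cases of the class; for further cases it may hold less often.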